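Look at what is drawn before you think about energies. Here are the two starting molecules: `c1ccc([C@@H:8]([CH:3]=[CH2:5])[S:1][C:2]#[N:9])nc1` and `C1CCC([C@@H:8]([CH:3]=[CH2:5])[S:1][C:2]#[N:9])C1`. In each, C8 holds the sulfur S1 of a thiocyanate group, the vinyl unit of C3 and C5, and a ring. In one molecule that ring is 2-pyridyl, in the other cyclopentyl. What has been changed? One group, the one on C8, and nothing else. Where does it sit relative to the reacting atoms? Right on one of them, an atom that loses a bond.

Now follow the 2-pyridyl case through the step as drawn: `c1ccc([C@@H:8]([CH:3]=[CH2:5])[S:1][C:2]#[N:9])nc1>>c1ccc(/[CH:8]=[CH:3]/[CH2:5][N:9]=[C:2]=[S:1])nc1`. N9-C5 forms and S1-C8 breaks, and the reacting atoms form a ring of six atoms at the transition state. C8-C3 and S1-C2 rise to double bonds, C3-C5 drops to a single bond, and C2-N9 drops from a triple to a double bond. The cyclopentyl member is drawn with the same labels.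

What would you expect from the structures alone? The forecaster reasoned that the 2-pyridyl ring would conjugate with the forming C8-C3 double bond. The forecaster expected the transition state to enjoy part of that stabilization already. The forecaster judged that a cyclopentyl group would offer only weak donation and no conjugation with the new alkene. The forecaster concluded that the 2-pyridyl member should have the lower barrier, and it guessed a size for the gap as well.

Energies are given in electronic energy at ωB97M-V/def2-TZVP//B3LYP-D3(BJ)/def2-SVP in the gas phase, unless something else is named, and a barrier is counted from the reactant at its lowest located minimum. The blind forecast that the 2-pyridyl member would have the lower barrier holds: the barrier in electronic energy above the reactant at its lowest located minimum at ωB97M-V/def2-TZVP//B3LYP-D3(BJ)/def2-SVP in the gas phase for the 2-pyridyl member, 23.0 kcal/mol, is lower than that for the cyclopentyl member, 24.8 kcal/mol. On the size of the gap, the blind forecast of 3.0 kcal/mol for the gap by which the 2-pyridyl member would lie below the other, both barriers taken in electronic energy above the reactant at its lowest located minimum at ωB97M-V/def2-TZVP//B3LYP-D3(BJ)/def2-SVP in the gas phase, came out 1.2 kcal/mol too large, which counts as a hit.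

What does the swap on C8 do to the barrier? In the calculation, the barrier in electronic energy above the reactant at its lowest located minimum at ωB97M-V/def2-TZVP//B3LYP-D3(BJ)/def2-SVP in the gas phase of the 2-pyridyl member lies 1.8 kcal/mol below that of the cyclopentyl member.

Now go to the two transition states. By bond order is meant the Wiberg bond order in the IAO basis, by charge the IAO charge, at B3LYP-D3(BJ)/def2-SVP. Begin at the atom that carries the change: ask about S1-C8, then about N9-C5. Which of the two has come further? At the transition state of the 2-pyridyl member, N9-C5 is less advanced than S1-C8, and at the transition state of the cyclopentyl member, S1-C8 is further along than N9-C5. How evenly do the two bonds change? The calculation finds that the synchronicity at the transition state of the 2-pyridyl member, 0.52, is smaller than that at the transition state of the cyclopentyl member, 0.59. And what charge sits on C8, where the group stands? The charge on C8 at the transition state of the cyclopentyl member, -0.03 e, is more positive than that at the transition state of the 2-pyridyl member, -0.06 e. Look also at the other reacting atoms: the two members are about the same in the mean share of their change in bond order that the two forming and breaking bonds have made, the charge on N9, the charge on S1 and the charge on C5, all at the transition state. Where on the path do these saddle points stand? The transition state is central in both members.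

Where does the step end? The reaction energy in electronic energy between the reactant and the product, each at its lowest located minimum at ωB97M-V/def2-TZVP//B3LYP-D3(BJ)/def2-SVP in the gas phase for the cyclopentyl member, -4.4 kcal/mol, is higher than that for the 2-pyridyl member, -8.3 kcal/mol. Finally, see how far the effect hangs on the method: the barrier in electronic energy above the reactant at its lowest located minimum at B3LYP-D3(BJ)/def2-SVP in the gas phase for the cyclopentyl member, 16.3 kcal/mol, is higher than that for the 2-pyridyl member, 12.4 kcal/mol.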